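`CC(c1c(cccc1)Sc1ccc(/C=C/C([N:6]2[CH2:3][C@@H:8]([CH2:2]O)[NH:5][CH2:4][CH2:1]2)=O)cc1[N+]([O-])=O)C`

Look first at the rings, and you will count three of them. Two benzene rings are joined through a sulfur atom; one carries an isopropyl group beside that sulfur, and the other carries a nitro group beside it. From the second benzene ring, at the position opposite the sulfur, an alkene chain runs to a carbonyl group, and that carbonyl sits on N6 of a piperazine ring.

`CC(c1c(cccc1)Sc1ccc(/C=C/C([N:6]2[CH2:3][C@@H:8]([CH2:2]O)[NH:5][CH2:4][CH2:1]2)=O)cc1[N+]([O-])=O)C`

Which part moves? You read it around the piperazine ring as C1-C4-N5-C8-C3-N6, with N6 bonded back to C1. N5 carries H5, and C8 carries C2, the carbon of a hydroxymethyl group. No bond forms or breaks: this is a piperazine ring leaving its chair. Where do those two groups stand? In the chair, H5 on N5 is axial and C2 on C8 is equatorial. Both geometries and energies were computed with a neural network potential, OrbMol v2.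

The forecaster began with the two nitrogens, reasoning that N6 was held flat by its link to the carbonyl while N5 stayed pyramidal, and that the torsions around N6 were easier to distort than those of a saturated ring. It therefore placed the barrier a little below that of cyclohexane, with the passage through a half-chair-like saddle mainly eclipsing C8-C3 and C1-C4, and with N5 adding little, as it carried only H5 and a lone pair. It judged that the hydroxyl on C2 donated a weak hydrogen bond to the lone pair on N5 at the start, and that the twisted form kept this only in part, though rotation of the side chain could recover much of it. It pictured C2 as pseudo-equatorial or isoclinal in the twist form, with little added crowding against H5 or the hydrogens on C3. The aryl sulfide arm looked too remote to matter, and with no substituent on C1 or C3 beside N6, it saw no relief to be gained there. It concluded that the end state was a twist-boat above the chair, by less than in cyclohexane, thanks to the planar nitrogen and the smaller hydrogen load.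

What did the calculation find? The potential imitates ωB97M-V with def2-TZVPD. The ring sets out as a chair and ends as a boat-like form. Barriers count from the first minimum, in gas-phase electronic energy. The path passes through a saddle point 7.9 kcal/mol above the start. The path started from one initial conformer. Counted from the start, the final form is 3.9 kcal/mol higher. That leaves a return barrier of 4.0 kcal/mol. What do the two nitrogens do along the way? The angle sum at N6 reads 359° at the saddle, against about 355° in the chair and about 360° in the boat-like form. The sum of the three bond angles at N5 is about 330° in the chair, 329° in the transition structure and about 330° in the boat-like form.

How did the forecast fare? On the barrier the forecaster offered 9.5 kcal/mol, which is 1.6 kcal/mol too high. On the end minus the start the forecaster said 5.5 kcal/mol, which is 1.6 kcal/mol too high. The opposite chair lies beyond this step and was not computed.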